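Which bonds have to be made and broken, atom by atom, when these two molecules react: `[CH2:7]=[N+:2]=[N-:9].CS(=O)(=O)/[N:3]=[CH:5]/C>>CS(=O)(=O)[N:3]1[N:9]=[N:2][CH2:7][C@@H:5]1C`?

As drawn, from left to right, this step is a 1,3-dipolar cycloaddition of a diazo compound to an imine.

Two bonds have to form, C7-C5 and N9-N3, and no bond breaks outright. C7-N2 drops to a single bond. C5-N3 drops to a single bond. The diazo compound is diazomethane: C7 is a methylene end with two hydrogens, double-bonded to N2, which carries the formal positive charge, and N9 at the other end carries the formal negative charge. In the imine, C5 bears a methyl group and one hydrogen and is double-bonded to N3, and N3 bears a methanesulfonyl group through its sulfur atom. The product is a five-membered ring of N3, N9, N2, C7 and C5, with a double bond between N9 and N2 and with no formal charges. C5 is its one stereocentre, drawn as a single configuration.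

The level is B3LYP-D3(BJ)/def2-SVP throughout, and the kind of energy is electronic; as its zero a barrier has the separated molecules; a solvent model enters by single points alone, on the geometries optimised in the gas phase.

For this step a barrier of 4.4 kcal/mol in a conductor-like polarizable continuum model of acetonitrile stands beside one of 3.7 kcal/mol in the SMD (solvation model based on density) continuum model of acetonitrile, and the shift is -0.7 kcal/mol.

With 65 steps of this class counted, the same change of model shifts the barrier by -0.9 kcal/mol in the median, and by -1.5 kcal/mol to -0.4 kcal/mol in eight of ten; this step is one of the counted; it lies within that span.

As for a further step of this class, take 0.9 kcal/mol off the value in the conductor-like model of acetonitrile, and the result estimates that step's barrier in the SMD model of acetonitrile; the margin that goes with the estimate is 0.6 kcal/mol (so far does the span reach from its median); no error of a continuum model is in that margin, only the spread of the shift; more than half of the median shift is margin here (0.6 kcal/mol of 0.9 kcal/mol): the direction carries to a further step, the size much less so.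

On the present step 4.4 kcal/mol less 0.9 kcal/mol comes out at 3.5 kcal/mol; computed in the SMD model of acetonitrile, the barrier is 3.7 kcal/mol, so that 0.2 kcal/mol lies between the two, inside the margin; without the 0.9 kcal/mol of the rule the gap is 0.7 kcal/mol.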